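`C/[CH:3]=[CH:2]\N.N=[C:9]=[O:4]`

As drawn, the alkene carries an amino group on C2 and a methyl group on C3, cis to each other across the double bond, and the partner's central carbon C9 stands between O4 and a nitrogen bearing one hydrogen: `C/[CH:3]=[CH:2]\N.N=[C:9]=[O:4]>>[H]/N=[C:9]1/[O:4][CH:3](C)[CH:2]1N`. A class here gathers steps in which the same bonds change; in this step a carbon-carbon bond forms, a carbon-oxygen bond forms, a carbon-carbon double bond becomes a single bond and a carbon-oxygen double bond becomes a single bond; its fellow members are steps that start from two molecules, from a public data set, recomputed here. The sorting looks at the changing bonds and at which of them share an atom, at nothing beyond in the molecules; the members hold up to 10 non-hydrogen atoms. The first molecule, `C/[CH:3]=[CH:2]\N`, is an enamine, and each of its two alkene carbons also bears one hydrogen. The second molecule, `N=[C:9]=[O:4]`, is isocyanic acid, with C9 doubly bonded to both of its neighbours. Two bonds form between the molecules. C2-C9 forms between the amino-bearing alkene carbon and the central carbon of the partner. C3-O4 forms between the methyl-bearing alkene carbon and the oxygen of the partner. C2-C3 drops to a single bond, and C9-O4 drops to a single bond. The product is an oxetane, a four-membered ring of one oxygen and three carbons, in which C2 and C3 each now hold four single bonds and C9 bears an exocyclic imine. Geometries from B3LYP-D3(BJ)/def2-SVP; on them electronic energies in the gas phase, barriers from the separated molecules. This step's barrier reads 57.0 kcal/mol at M06-2X/def2-TZVP and 54.6 kcal/mol at ωB97M-V/def2-TZVP, a move by -2.4 kcal/mol. The class's own record, 193 steps computed alike: a median move of -1.5 kcal/mol, eight of ten from -2.3 kcal/mol to -0.9 kcal/mol: this step lies under the lower end of that span. For a next step of this class computed alike, add the class's median to its barrier at M06-2X/def2-TZVP and allow 0.8 kcal/mol either way for the barrier at ωB97M-V/def2-TZVP: in the class itself that held for eight of ten or more of the steps. If nothing is added, this step's barrier at M06-2X/def2-TZVP is 2.4 kcal/mol off the one at ωB97M-V/def2-TZVP; with the median added the sum reads 55.5 kcal/mol and misses by 0.9 kcal/mol: outside the allowance. This step is one of the 193 steps counted.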